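What the forecaster could see: the two structures, the bonds that change, the level and the medium. What it could not see: any number from the calculation. The step as drawn is `C=C(c1ccc(Cl)cc1)/[CH:7]=[CH:8]\[CH:1]=[CH:5]/[CH3:6]>>C=C(c1ccc(Cl)cc1)[CH2:7]/[CH:8]=[CH:1]\[CH:5]=[CH2:6]`.

As drawn, from left to right, this step is a [1,5]-sigmatropic hydrogen shift.

Reading the reactant along the chain: C6 is the methyl carbon on C5, C5 is double-bonded to C1, C1 is joined to C8, and C8 is double-bonded to C7. C7 carries a carbon that bears a terminal methylene and the chlorophenyl group. In the product, the former H6 sits on C7 and C6 is a terminal methylene. The H6-C7 bond forms and the H6-C6 bond breaks. C6-C5 and C1-C8 rise to double bonds, while C5-C1 and C8-C7 drop to single bonds.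

From the structures one would expect H6 to cross from C6 to C7 in one cyclic movement, with the double bonds relocating. The forecaster reasoned that sharing the migrating hydrogen between two carbons at once would keep the barrier up. Mild delocalization from the aryl-vinyl group on C7 into the cyclic transition state should take a little off that barrier. The lost conjugation at C7 should push it back up. The forecaster judged both effects and put one figure on the barrier. The transition state should be central, with the hydrogen roughly midway between C6 and C7. The forecaster also expected the forming bond to C7 to be slightly shorter than the breaking bond to C6.

Start at the saddle point, which has a single imaginary frequency of 1511i cm-1. The new bond to the migrating hydrogen ends at H6-C7 at 1.10 Å at the product end of the path, and the optimised saddle point has H6-C7 at 1.46 Å at the transition state. The forecast of 1.40 Å for H6-C7 was 0.06 Å too short, which counts as a hit. The breaking bond starts from H6-C6 at 1.10 Å at the reactant end of the path, and the saddle point has H6-C6 at 1.44 Å at the transition state. The forecast of 1.44 Å for H6-C6 was exactly right, which counts as a hit.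

One convention before going on: charges are IAO charges and bond orders are Wiberg bond orders in the IAO basis, at B3LYP-D3(BJ)/def2-SVP. The two bonds to the hydrogen carry an H6-C7 bond order of 0.44 at the transition state and an H6-C6 bond order of 0.46. The chain carries a C6-C5 bond order of 1.43 and a C1-C8 bond order of 1.52. Next to them stand a C5-C1 bond order of 1.39 and a C8-C7 bond order of 1.30. H6-C7 stands at 48% of its change in bond order, and H6-C6 stands at 52% of its change in bond order. On average the two forming and breaking bonds stand at 50% of their change in bond order. As to where the saddle point sits on the path, the blind forecast that the transition state would be central holds: the transition state is central. At the transition state, H6-C6 and H6-C7 are about equally far along. Along the path H6-C6 and H6-C7 change together, and along the path the bonds change in one stage.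

Charges next, each atom beside its own starting value. The migrating hydrogen has 0.13 e on H6 at the reactant end of the path and 0.13 e on H6 at the transition state. The carbon it leaves has -0.38 e on C6 at the reactant end of the path and -0.34 e on C6 at the transition state. The carbon it reaches has -0.15 e on C7 at the reactant end of the path and -0.21 e on C7 at the transition state.

Now the energies. Unless something else is named, an energy here is a free energy (harmonic, 1 atm) at ωB97M-V/def2-TZVP on geometries from B3LYP-D3(BJ)/def2-SVP in the gas phase, and a barrier is counted from the reactant at its lowest located minimum. The step comes with a reaction energy of 2.6 kcal/mol in free energy (harmonic, 1 atm) between the separate, relaxed molecules of the two sides at ωB97M-V/def2-TZVP//B3LYP-D3(BJ)/def2-SVP in the gas phase. For the continuum media, going from the gas phase to the SMD (solvation model based on density) continuum model of toluene at B3LYP-D3(BJ)/def2-SVP, in electronic energy, moves the barrier, counted from the reactant at its lowest located minimum, by 0.2 kcal/mol, which counts as about the same. Likewise, going from the gas phase to the SMD (solvation model based on density) continuum model of acetonitrile at B3LYP-D3(BJ)/def2-SVP, in electronic energy, moves the barrier, counted from the reactant at its lowest located minimum, by 0.4 kcal/mol, which counts as about the same. Turning to the functionals, on the geometries optimised at B3LYP-D3(BJ)/def2-SVP, the saddle point's and those of the minima on both sides, the barrier in free energy (harmonic, 1 atm) above the reactant at its lowest located minimum in the gas phase comes to 36.5 kcal/mol at B3LYP-D3(BJ)/def2-SVP, 38.2 kcal/mol at M06-2X/6-31G(d), 34.6 kcal/mol at PBE0-D3(BJ)/def2-SVP, 37.5 kcal/mol at ωB97X-D/def2-SVP and 38.5 kcal/mol at ωB97M-V/def2-TZVP. The blind forecast of 35.0 kcal/mol for the barrier in free energy (harmonic, 1 atm) above the reactant at its lowest located minimum at ωB97M-V/def2-TZVP//B3LYP-D3(BJ)/def2-SVP in the gas phase was 3.5 kcal/mol too low.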